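In `C1=[C:5]([C:2]#[CH:4])[CH2:8]OC1>>C1=[C:5]=[C:2]=[CH:4][CH2:8]OC1`, does C8 let go of C5 before it takes hold of C4?

Start with the drawing. On the left is a five-membered ring with one oxygen. C5 is a ring carbon in the ring double bond, and it carries the alkyne: C2 is bonded to C5, and C4 is the terminal carbon, with H4 on it. C8 is the methylene next to the ring oxygen, bonded to C5. On the right is a seven-membered ring with three double bonds in a row, and C2 and C4 now belong to the ring. So the methylene has moved from C5 to the far end of the alkyne. C4-C8 forms and C5-C8 breaks. C2-C5 rises to a double bond, and the triple bond C4-C2 becomes a double bond. H4 stays on C4.

Does the methylene cross in one motion, or does the path stop at an intermediate on the way? The path runs in one stage, through a saddle point with a single imaginary frequency of 207i cm-1. There, four of the named atoms, C2, C4, C5 and C8, form a ring, and the C4-H4 bond lies outside it.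

How stretched are the two bonds at that point? The path opens with C5-C8 at 1.52 Å at the reactant end of the path and closes with C4-C8 at 1.53 Å at the product end of the path. In between, C4-C8 at the transition state, 2.21 Å, is shorter than C5-C8, 2.32 Å.

Length is one measure, and bond order is another. Here the bond orders are of Wiberg's kind, in the IAO basis and the charges are IAO charges, at B3LYP-D3(BJ)/def2-SVP. C5-C8 has made 84% of its change in bond order at the transition state, and C4-C8 has made 27% of its change in bond order. Back to C8 and its two partners: along the path C5-C8 changes before C4-C8. On average the two forming and breaking bonds stand at 55% of their change in bond order at the transition state, and this is a central transition state.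

What is the carbon chain doing meanwhile? The optimised structure has a bond order of 1.11 for C2-C5 at the transition state and a bond order of 1.72 for C4-C2.

Does charge shift between the two ends of the chain? C5 carries a charge of -0.03 e on C5 at the reactant end of the path and a charge of 0.10 e on C5 at the transition state. C4 carries a charge of -0.03 e on C4 at the reactant end of the path and a charge of -0.17 e on C4 at the transition state.

Now the practical question: what does the shift cost? The level is M06-2X/def2-TZVP//B3LYP-D3(BJ)/def2-SVP in the gas phase and the energies are given in electronic energy, unless something else is named; a barrier is counted from the minimum at the reactant end of the path. The calculation puts the climb at a barrier of 98.8 kcal/mol in electronic energy above the minimum at the reactant end of the path at M06-2X/def2-TZVP//B3LYP-D3(BJ)/def2-SVP in the gas phase.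

And where does the step end? The seven-membered ring comes in with a reaction energy of 38.7 kcal/mol in electronic energy between the minima at the two ends of the path at M06-2X/def2-TZVP//B3LYP-D3(BJ)/def2-SVP in the gas phase.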